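The step as drawn is `N#CC[N:3]=[N+:7]=[N-:4].C[C:5]#[C:9]c1ccc(C#N)cc1>>C[c:5]1[n:3](CC#N)[n:7][n:4][c:9]1-c1ccc(C#N)cc1`. On the left, N3 bears a cyanomethyl group, and the chain of three nitrogens runs on through N7 to N4 at its free end. N7 carries the formal positive charge and N4 the formal negative one. In the other reactant, C5-C9 is a triple bond as drawn. C5 bears a methyl group, while C9 bears a phenyl ring with a cyano group in the para position. On the right, N3, N7, N4, C9 and C5 all stand in one ring. Two bonds form, N3-C5 and N4-C9, so the methyl-bearing carbon comes to sit beside the nitrogen with the cyanomethyl group, and the aryl-bearing carbon beside N4.

The step drawn here, read from left to right, is a 1,3-dipolar cycloaddition of an azide to an alkyne.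

The forecaster reasoned that the cyano group of the cyanomethyl substituent would make the azide a weaker nucleophilic dipole but a better electrophilic one. It judged that the cyano group on the ring would offer only moderate activation. The forecaster expected a sluggish step because both alkyne carbons would have to distort in-plane and the azide would have to bend. The forecaster reasoned that trading pi bonds of both partners for two new sigma bonds and the closed ring would make the step strongly exothermic. It expected the lost conjugation of the alkyne with the phenyl ring to be partly repaid by conjugation of the new ring with that aryl group.

How high is the saddle point between the two ends? Unless something else is named, barriers are counted from the complex of the two partners and given in electronic energy, in the gas phase, at ωB97M-V/def2-TZVP//B3LYP-D3(BJ)/def2-SVP. The calculation finds a barrier that comes to 25.6 kcal/mol above the complex of the two partners, in electronic energy at ωB97M-V/def2-TZVP//B3LYP-D3(BJ)/def2-SVP in the gas phase. Concerning the height of this saddle point, the blind forecast of 26.0 kcal/mol for the barrier in electronic energy above the complex of the two partners at ωB97M-V/def2-TZVP//B3LYP-D3(BJ)/def2-SVP in the gas phase turned out 0.4 kcal/mol too high, which counts as a hit.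

What does each further term do to that barrier? Zero-point energy is the vibrational energy that a molecule keeps even at absolute zero. With this term included, the saddle point stands at a barrier that comes to 25.6 kcal/mol above the complex of the two partners, in electronic energy with zero-point energy at ωB97M-V/def2-TZVP//B3LYP-D3(BJ)/def2-SVP in the gas phase. Going from electronic energy to electronic energy with zero-point energy at B3LYP-D3(BJ)/def2-SVP in the gas phase moves the barrier, counted from the complex of the two partners, by 0.0 kcal/mol: the two values count as about the same. The next kind of energy brings a barrier that comes to 24.6 kcal/mol above the complex of the two partners, in enthalpy at ωB97M-V/def2-TZVP//B3LYP-D3(BJ)/def2-SVP in the gas phase. The step to free energy leads to a barrier that comes to 28.4 kcal/mol above the complex of the two partners, in free energy (harmonic, 1 atm) at ωB97M-V/def2-TZVP//B3LYP-D3(BJ)/def2-SVP in the gas phase. Going from electronic energy to free energy (harmonic, 1 atm) at B3LYP-D3(BJ)/def2-SVP in the gas phase raises the barrier, counted from the complex of the two partners, by 2.8 kcal/mol. A separate treatment of the low modes yields a barrier that comes to 27.2 kcal/mol above the complex of the two partners, in free energy (low modes after Grimme, 1 atm) at ωB97M-V/def2-TZVP//B3LYP-D3(BJ)/def2-SVP in the gas phase. Going from electronic energy to free energy (low modes after Grimme, 1 atm) at B3LYP-D3(BJ)/def2-SVP in the gas phase raises the barrier, counted from the complex of the two partners, by 1.6 kcal/mol. The standard state is the last term to vary. The calculation reports a barrier that comes to 28.4 kcal/mol above the complex of the two partners, in free energy (harmonic, 1 M) at ωB97M-V/def2-TZVP//B3LYP-D3(BJ)/def2-SVP in the gas phase. With the low modes treated separately, the saddle point shows a barrier that comes to 27.2 kcal/mol above the complex of the two partners, in free energy (low modes after Grimme, 1 M) at ωB97M-V/def2-TZVP//B3LYP-D3(BJ)/def2-SVP in the gas phase.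

Where does the step lead? The geometry level returns a -65.2 kcal/mol reaction energy between the minima at the two ends of the path, in electronic energy at B3LYP-D3(BJ)/def2-SVP in the gas phase. The single-point level returns a -67.5 kcal/mol reaction energy between the minima at the two ends of the path, in electronic energy at ωB97M-V/def2-TZVP//B3LYP-D3(BJ)/def2-SVP in the gas phase. The blind forecast of -57.0 kcal/mol for the reaction energy in electronic energy between the minima at the two ends of the path at ωB97M-V/def2-TZVP//B3LYP-D3(BJ)/def2-SVP in the gas phase turned out 10.5 kcal/mol too high.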